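In `CC(=O)[CH:5]=[N+:8]=[N-:4].CS[C:2](C)=[CH2:1]>>CS[C@:2]1(C)[N:4]=[N:8][C@@H:5](C(C)=O)[CH2:1]1`, what has to change, and how far does the barrier of this step depend on the kind of calculation?

Two bonds have to be made, C5-C1 and N4-C2, while C5-N8 drops to a single bond and C1-C2 drops to a single bond. As drawn, from left to right, this step is a 1,3-dipolar cycloaddition of a diazo compound to an alkene.

Take the diazo compound, `CC(=O)[CH:5]=[N+:8]=[N-:4]`, to begin with. Its chain of three atoms runs C5, N8, N4: N8 carries the formal positive charge, N4 carries the formal negative charge, and C5 bears one hydrogen and an acetyl group. The alkene, `[CH2:1]=[C:2](C)SC`, has two different ends. C1 is a methylene end with two hydrogens, and C2 bears a methyl group and a methylthio group, attached through sulfur. The drawing fixes the pairing of the ends: the carbon end of the diazo compound, C5, joins the unsubstituted alkene carbon C1, and the nitrogen end, N4, joins the substituted alkene carbon C2. N8-N4 is drawn as a double bond in the reactant and in the product. No atom leaves either molecule. At the transition state the reacting atoms form a ring of five atoms, and the acetyl carbonyl group is s-cis to the reacting C5-N8 double bond.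

The product, `CS[C@@:2]1(C)[CH2:1][C@H:5](C(C)=O)[N:8]=[N:4]1`, holds a new five-membered ring with the two nitrogens side by side, and its formal charges are gone. C2 now bears the methyl group, the methylthio group, N4 and C1; C5 bears the acetyl group, a hydrogen, N8 and C1; C1 is a ring methylene. C2 and C5 are stereocentres as drawn.

The geometries come from B3LYP-D3(BJ)/def2-SVP; the barriers, electronic energies in the gas phase, count from the separated molecules. At B3LYP/def2-SVP this step's barrier is 24.6 kcal/mol, at B3LYP-D3(BJ)/def2-SVP 15.8 kcal/mol: a move by -8.8 kcal/mol. The class's own record, 633 steps computed alike: a median move of -8.4 kcal/mol, eight of ten from -10.2 kcal/mol to -6.8 kcal/mol: this step lies inside that span. In eight of ten or more of these steps the class's median, added to the barrier at B3LYP/def2-SVP, gave the barrier at B3LYP-D3(BJ)/def2-SVP to within 1.8 kcal/mol: on a next step of the class computed alike allow for that much. On this step itself 24.6 kcal/mol with the median added gives 16.2 kcal/mol, 0.4 kcal/mol from the 15.8 kcal/mol at B3LYP-D3(BJ)/def2-SVP: within that allowance.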